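In `Clc1cccc([C:8]#[N+:3][O-:2])c1.C[C:6]#[C:7]Br>>C[c:6]1[o:2][n:3][c:8](-c2cccc(Cl)c2)[c:7]1Br`, two bonds have to be made, C8-C7 and O2-C6, and none is drawn as broken outright. C8 is the carbon of the nitrile oxide that carries the chlorophenyl ring, and O2 is its oxygen. C7 is the alkyne carbon that carries bromine, and C6 is the alkyne carbon that carries the methyl group. N3 stays bonded to O2 and to C8, and C7 stays bonded to C6, and all of these are drawn as ring bonds in the product. The product has a new ring of five atoms, and its three carbons carry the methyl group, the bromine and the chlorophenyl ring in that order.

The step drawn here, read from left to right, is a 1,3-dipolar cycloaddition of a nitrile oxide to an alkyne.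

Anyone planning this reaction wants to know how high the barrier is. Yet one saddle point can be quoted in several ways. Which kind of energy is meant? From what starting point is it counted? How far apart do the answers lie?

To fix the convention, energies are given in electronic energy at ωB97M-V/def2-TZVP//B3LYP-D3(BJ)/def2-SVP in the gas phase and a barrier is counted from the separated molecules, unless something else is named. For this pair of molecules, the calculation gives a barrier of 15.5 kcal/mol in electronic energy above the separated molecules at ωB97M-V/def2-TZVP//B3LYP-D3(BJ)/def2-SVP in the gas phase.

Now take the other kinds of energy one at a time, beginning with the vibrations. Next in line stands a barrier of 15.9 kcal/mol in electronic energy with zero-point energy above the separated molecules at ωB97M-V/def2-TZVP//B3LYP-D3(BJ)/def2-SVP in the gas phase.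

The enthalpy of activation is the heat content of the saddle point minus that of the starting molecules, with zero-point and thermal energy included. For this step, the computed value is a barrier of 15.7 kcal/mol in enthalpy above the separated molecules at ωB97M-V/def2-TZVP//B3LYP-D3(BJ)/def2-SVP in the gas phase.

The kind of energy I ask about most often is free energy. The harmonic treatment comes out as a barrier of 27.3 kcal/mol in free energy (harmonic, 1 atm) above the separated molecules at ωB97M-V/def2-TZVP//B3LYP-D3(BJ)/def2-SVP in the gas phase. With the low modes handled another way, the same saddle point carries a barrier of 28.4 kcal/mol in free energy (low modes after Grimme, 1 atm) above the separated molecules at ωB97M-V/def2-TZVP//B3LYP-D3(BJ)/def2-SVP in the gas phase. The standard state is the last switch on this list. The harmonic route then gives a barrier of 25.4 kcal/mol in free energy (harmonic, 1 M) above the separated molecules at ωB97M-V/def2-TZVP//B3LYP-D3(BJ)/def2-SVP in the gas phase, and the Grimme route gives a barrier of 26.5 kcal/mol in free energy (low modes after Grimme, 1 M) above the separated molecules at ωB97M-V/def2-TZVP//B3LYP-D3(BJ)/def2-SVP in the gas phase.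

All of these count from the separated molecules. The two molecules can also sit together before they react, and that is a second place to start. This second starting point gives a barrier of 21.1 kcal/mol in electronic energy above the complex of the two partners at ωB97M-V/def2-TZVP//B3LYP-D3(BJ)/def2-SVP in the gas phase. The matching free-energy figure is a barrier of 22.0 kcal/mol in free energy (low modes after Grimme, 1 atm) above the complex of the two partners at ωB97M-V/def2-TZVP//B3LYP-D3(BJ)/def2-SVP in the gas phase.

How far apart do the two starting points lie with the method that built the geometries? Counted from the complex of the two partners the barrier in electronic energy at B3LYP-D3(BJ)/def2-SVP in the gas phase is 7.6 kcal/mol higher than counted from the separated molecules. The depth of the complex is no sharp number here: in a double-zeta basis close partners borrow each other's basis functions, and that lowers both the complex and the transition state by a few kcal/mol against the separated molecules.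

That leaves the end of the path, where the new ring stands complete. The calculation finds a -82.3 kcal/mol reaction energy in electronic energy between the minima at the two ends of the path at ωB97M-V/def2-TZVP//B3LYP-D3(BJ)/def2-SVP in the gas phase. The step shows a -75.9 kcal/mol reaction energy in electronic energy between the minima at the two ends of the path at B3LYP-D3(BJ)/def2-SVP in the gas phase.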